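I read the drawing before anything else. `C/[N+:7]([O-:1])=[CH:8]/C#N.CCN(C)[C:5]#[N:6]>>CCN(C)[C:5]1=[N:6][C@H:8](C#N)[N:7](C)[O:1]1`

On the left, C8 carries a cyano group and a hydrogen. Its neighbour N7 carries a methyl group and O1, with a formal plus charge on N7 and a formal minus charge on O1. In the second molecule, C5 carries an amino nitrogen bearing a methyl and an ethyl group, and N6 is the bare end of the triple bond. Now I match the ends. On the right, C8 is bonded to N6 and O1 is bonded to C5. So two bonds form: C8-N6 and O1-C5. C8-N7 drops to a single bond. N6-C5 drops to a double bond. The product holds a five-membered ring of C5, N6, C8, N7 and O1, and both formal charges are gone. The step drawn here, read from left to right, is a 1,3-dipolar cycloaddition of a nitrone to a nitrile. At the saddle point the reacting atoms form a ring of five atoms.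

I need an energy now. The level is B3LYP-D3(BJ)/def2-SVP in the gas phase and the energies are given in electronic energy, unless something else is named; a barrier is counted from the separated molecules. The saddle point and the minima on both sides were optimised at this level, and each other level here is a single point on those geometries. I ask three things. How high is the barrier at the geometry's own level? What do the other two levels give? How big is each shift against the geometry's own level?

The calculation starts me off with a 9.7 kcal/mol barrier in electronic energy above the separated molecules at B3LYP-D3(BJ)/def2-SVP in the gas phase. Next comes a 16.2 kcal/mol barrier in electronic energy above the separated molecules at B3LYP/6-31G(d)//B3LYP-D3(BJ)/def2-SVP in the gas phase. I finish the barriers with a 14.6 kcal/mol barrier in electronic energy above the separated molecules at M06-2X/def2-TZVP//B3LYP-D3(BJ)/def2-SVP in the gas phase.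

Now the energy between the two sides. For this step I write down a -32.2 kcal/mol reaction energy in electronic energy between the separate, relaxed molecules of the two sides at B3LYP-D3(BJ)/def2-SVP in the gas phase. Next I set down a -26.8 kcal/mol reaction energy in electronic energy between the separate, relaxed molecules of the two sides at B3LYP/6-31G(d)//B3LYP-D3(BJ)/def2-SVP in the gas phase. I close this list with a -34.0 kcal/mol reaction energy in electronic energy between the separate, relaxed molecules of the two sides at M06-2X/def2-TZVP//B3LYP-D3(BJ)/def2-SVP in the gas phase.

Now I set each single point against the geometry's own level. Going from B3LYP-D3(BJ)/def2-SVP to B3LYP/6-31G(d)//B3LYP-D3(BJ)/def2-SVP, in electronic energy in the gas phase, raises the barrier, counted from the separated molecules, by 6.5 kcal/mol. I keep the same order, and going from B3LYP-D3(BJ)/def2-SVP to M06-2X/def2-TZVP//B3LYP-D3(BJ)/def2-SVP, in electronic energy in the gas phase, raises the barrier, counted from the separated molecules, by 4.9 kcal/mol.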